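I start with the groups on the drawing: `CCC(C)=[C:6]=[O:3].O=[C:1]=[CH:2]C(F)(F)F>>CC/C(C)=[C:6]1/[O:3][C:1](=O)[C@H:2]1C(F)(F)F`.

The step drawn here, read from left to right, is a [2+2] cycloaddition of two ketenes to a 4-alkylidene beta-lactone (the diketene type).

The left-hand molecule is ethyl methyl ketene. Its ketene carbon, C6, carries O3 through a double bond, and on its other side a double bond runs to a carbon bearing an ethyl group and a methyl group. C6 itself has no hydrogen. The right-hand molecule is trifluoromethyl ketene. Its ketene carbon, C1, carries an unlabelled oxygen through a double bond and is doubly bonded to C2 as well. C2 bears one hydrogen and the trifluoromethyl group.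

Four labelled atoms take part: C1 and C2 from the fluorinated ketene, C6 and O3 from the ethyl methyl ketene. The new carbon-carbon bond C2-C6 forms between the carbon holding the trifluoromethyl group and the ketene carbon of the partner. The new carbon-oxygen bond C1-O3 forms between the ketene carbon of the fluorinated molecule and the oxygen of the partner. C2-C1 drops to a single bond, and C6-O3 drops to a single bond. Two bonds form and none breaks outright.

What is new in the product, `CC/C(C)=[C:6]1/[O:3][C:1](=O)[C@H:2]1C(F)(F)F`, is a four-membered ring made of C1, C2, C6 and O3. C1 now bears the ring oxygen O3 beside its carbonyl oxygen, which makes the lactone. C6 bears the ring oxygen, C2 and the double bond to the carbon with the ethyl and methyl groups, which lies outside the ring. C2 is drawn as a stereocentre.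

Geometries from B3LYP-D3(BJ)/def2-SVP; on them electronic energies in the gas phase, barriers from the separated molecules.

Between M06-2X/def2-TZVP and ωB97M-V/def2-TZVP this step's barrier moves by -1.2 kcal/mol: from 31.2 kcal/mol to 30.0 kcal/mol.

In its class, 266 steps computed alike, the same change comes to -0.9 kcal/mol in the median and to between -1.8 kcal/mol and -0.3 kcal/mol in eight of ten: this step lies inside that span.

For a next step of this class computed alike: add the class's median to the barrier at M06-2X/def2-TZVP and allow for 0.9 kcal/mol: so near the sum came to the barrier at ωB97M-V/def2-TZVP in eight of ten or more of these steps.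

This step's own sum, 30.3 kcal/mol, misses its barrier at ωB97M-V/def2-TZVP by 0.3 kcal/mol: within the allowance.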